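`N[O:7][C:1](=[O:8])[CH:9]=[CH2:2]`

On the carbonyl carbon C1 of the reactant sit the doubly bonded oxygen O8 and the single-bonded oxygen O7, which bears an amino group; next to C1 stands a vinyl group, with C9 as its inner carbon, bearing one hydrogen, and C2 as its terminal methylene carbon, in the reaction `N[O:7][C:1](=[O:8])[CH:9]=[CH2:2]>>N[O:7][CH2:2][CH:9]=[C:1]=[O:8]`. The class of this step gathers steps that start from one molecule, drawn from two public data sets and recomputed at one level, in each of which, as here, a carbon-oxygen bond forms, a carbon-oxygen bond breaks, a carbon-carbon single bond becomes a double bond and a carbon-carbon double bond becomes a single bond. In the steps of one class the same bonds change and the same ones share an atom; the members have at most 10 non-hydrogen atoms. The reactant is an acryloyl derivative of hydroxylamine, with the acyl carbon C1 joined through O7 to the amino nitrogen. The atoms O7, C1, C9 and C2 form an open chain, and C2 and O7 stand at its two ends. In the step, the C2-O7 bond forms and the C1-O7 bond breaks. The C9-C2 bond drops to a single bond, and the C1-C9 bond rises to a double bond. At the saddle point, four of the five labelled atoms form a ring, and the other labelled atom lies outside it. New in the product is a ketene unit, in which C1 is doubly bonded to both C9 and O8. C2 is now a methylene carbon between C9 and O7, and it bears the aminooxy group. Measured from the minimum at the reactant end of the path, the two barriers share one level, B3LYP-D3(BJ)/def2-SVP, which also gave geometries and harmonic frequencies; the gas counts as ideal, 1 atm, 298.15 K; in this class one molecule passes through the saddle point. A Gibbs free energy of activation adds to the electronic barrier the changes in zero-point energy, thermal enthalpy and, times minus the temperature, entropy. This step's barrier: 59.3 kcal/mol in electronic energy, 58.3 kcal/mol in free energy; the correction is -1.0 kcal/mol. Counted over 284 of the class's steps, the correction has a median of -2.2 kcal/mol; the middle four fifths reach from -3.3 kcal/mol to -0.7 kcal/mol; the step told here lies inside that range. With 2.2 kcal/mol taken off, the electronic barrier met the barrier in free energy within 1.5 kcal/mol in at least four of five counted steps; the same serves for a further step of the class. Here: 59.3 kcal/mol less 2.2 kcal/mol leaves 57.1 kcal/mol, against 58.3 kcal/mol computed: 1.2 kcal/mol apart, inside the margin.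

How often such an estimate holds was counted on some computed cases of the class; for further cases it may hold less often.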